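Faced with the reaction `C(C)[C@H]([C@H](N1C(/C(=C/c2c(C)nn(c2Cl)-c2ccccc2)SC1=S)=O)[C@]([O-:1])([NH+:6]1CCCC1)OCC(F)(F)F)C.[nH:4]1cccc[c:2]1=[O:3]>>n1c(c(/C=C2\SC(=S)N(C2=O)[C@H]([C@@]([N:6]2CCCC2)([OH:1])OCC(F)(F)F)[C@H](C)CC)c(Cl)n1-c1ccccc1)C.[OH:3][c:2]1cccc[n:4]1`, the forecaster thought the pyridone could bridge the adduct with hardly any change of geometry. What happens here is a proton relay through 2-pyridone that turns a zwitterionic tetrahedral adduct into the neutral form. What can be read off the drawing is this: O1 bears a formal negative charge, N6 bears a formal positive charge and carries H6, and the pyridone carries H4 on N4. O1-H4 and H6-O3 form, while N6-H6 and N4-H4 break. Two things need settling: how high the barrier is, and how long the bonds to H4 are at the transition state.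

On the barrier, the forecaster reasoned that the charge-separated adduct would be a high-energy species in the gas phase. It judged the alkoxide to be a very strong base and the ammonium hydrogen to be quite acidic. The forecaster concluded that neutralising the charges should be strongly downhill, and that the main cost should be moving the protons through a shallow region.

On the lengths, the forecaster argued that H4 should go before H6. A protonated pyridone next to an alkoxide would be poor, in the forecaster's view. It thought the acidic N4-H4 bond and the strongly basic alkoxide should suit each other. It reasoned that a pyridonate-like ring should then pull H6 from the ammonium. The forecaster expected N4-H4 to be stretched in the reactant, and it pictured H4 close to the midpoint between N4 and O1 in the transition structure. O1-H4 should be slightly the longer of the two bonds, in a short contact between nitrogen and oxygen.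

So how large is the barrier? The source of both geometries and energies is OrbMol v2, a neural network potential. The zero is the path's first minimum, with gas-phase electronic energy; at the start of the path the molecules lie together as a single complex. The calculation yields a barrier that comes to 6.9 kcal/mol; the blind guess of 3.0 kcal/mol for the barrier ended up 3.9 kcal/mol too low. The barrier is counted from a single conformer and arrangement of the partners, and a lower one may exist.

How long is the bond that H4 leaves? The reactant has an N4-H4 separation of 1.05 Å at the path's reactant end. The saddle point shows N4-H4 at 1.51 Å at the saddle point; the forecast of 1.22 Å for N4-H4 turned out 0.29 Å too short.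

H4 is one of two protons, and the other one needs the same check. What of H6 on N6? The reactant has N6-H6 measuring 1.03 Å at the reactant end, and the transition state has an N6-H6 distance of 1.15 Å at the saddle. Its partner bond has H6-O3 at 1.38 Å in the transition state, and the product has H6-O3 of length 1.00 Å at the path's end. N4-H4 in the transition state, 1.51 Å, is longer than N6-H6, 1.15 Å.

A second measure is needed. The Wiberg bond orders were taken from GFN2-xTB. What does it say of the bonds to H6? The transition state has an N6-H6 bond order of 0.60 in the transition structure and an H6-O3 bond order of 0.28. For H4 the same transition state has an N4-H4 bond order of 0.21 and an O1-H4 bond order of 0.65. The carbon-oxygen bond of the pyridone belongs among the questions too, and it shows an O3-C2 bond order of 1.34.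

One length remains to be checked, that of the bond H4 forms to O1. The product has O1-H4 measuring 0.99 Å at the product end. The saddle point shows O1-H4 of length 1.06 Å at the transition state; the guess of 1.27 Å for O1-H4 turned out 0.21 Å too long. The potential was fitted to ωB97M-V with def2-TZVPD. The energy of the saddle point was lowered by three tenths of a kcal/mol, to match DFT on similar steps. Zero-point energy is left out of the electronic energies, and a hydrogen moves in this step.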